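Start with the groups on the reacting atoms, in the step as drawn: `COC(OC)[C:7](=[O:6])[N:9](C)[SiH:3](C)C>>COC(OC)/[C:7]([O:6][SiH:3](C)C)=[N:9]\C`. As drawn, from left to right, this step is a 1,3-shift of a silyl group from nitrogen to oxygen.

What do you find on the left? An amide. C7 is its carbonyl carbon, double-bonded to O6 and single-bonded to N9, and its third partner is a carbon that carries two methoxy groups and one hydrogen. And N9? It has three partners: C7, a methyl group and Si3. Si3 in turn carries two methyl groups and one hydrogen. Read along the atoms and you get a chain with Si3 at one end and O6 at the other: Si3, N9, C7, O6.

Now the right-hand side. What molecule is that? A silyl imidate, an isomer of the amide, in which the chain runs N9, C7, O6, Si3. O6 is bonded to C7 and Si3, and N9 is bonded to C7 and its methyl group. Do you see a ring or a formal charge on either side? You see none. Which bonds are new, and which are gone? Si3-O6 forms and Si3-N9 breaks. Two further bonds differ in the drawing: N9-C7 rises to a double bond, and C7-O6 drops to a single bond.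

Electronic energies in the gas phase are used throughout; each reaction energy is taken between the reactant and the product, each at its lowest located minimum; both levels are run on one set of geometries, from B3LYP-D3(BJ)/def2-SVP. For this step the calculation gives a reaction energy of 3.4 kcal/mol at B3LYP/def2-SVP and of 6.4 kcal/mol at B3LYP-D3(BJ)/def2-SVP: a shift of +3.0 kcal/mol. In this class, with 198 steps counted, the shift has its median at +1.9 kcal/mol; +1.0 kcal/mol to +3.6 kcal/mol holds eight of ten; this step, one of those counted, lies inside that span. Given a further step of the class, the class's rule gives its reaction energy at B3LYP-D3(BJ)/def2-SVP as the one at B3LYP/def2-SVP plus 1.9 kcal/mol, usually to within 1.7 kcal/mol (how far the span above reaches from its median); such a margin covers the move from one level to the other and says nothing of the error left at the second. This step by the rule: 3.4 kcal/mol plus 1.9 kcal/mol comes to 5.3 kcal/mol; at B3LYP-D3(BJ)/def2-SVP the calculation gives 6.4 kcal/mol; 1.1 kcal/mol apart, inside the margin.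

How often such an estimate holds was counted on some computed cases of the class; for further cases it may hold less often.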